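In `COC(=O)CC[C@H:1]([CH2:2]C)[O:7][C:4](SC)=[S:9]>>COC(=O)CC/[CH:1]=[CH:2]/C.CS[C:4](=[O:7])[SH:9]`, the carbon C1 carries one hydrogen, the oxygen O7, the neighbouring carbon C2 and a chain of two methylene groups that ends in a methyl ester, while C2 carries a methyl group, one further hydrogen and H2. The step drawn here, read from left to right, is a Chugaev elimination. O7 links C1 to C4, and C4 bears a methylthio group through a single bond and the sulfur S9 through a double bond. The product side holds two molecules. The first, `C/[CH:2]=[CH:1]/CCC(=O)OC`, is an open-chain methyl ester with a carbon-carbon double bond between C1 and C2, drawn trans, and the methyl group stands on C2. The second, `CS[C:4](=[O:7])[SH:9]`, contains C4 with its methylthio group, a double bond to O7, and S9 as a thiol sulfur. C1 is a stereocentre in the reactant as drawn and an alkene carbon in the product. H2 passes from C2 to S9: the new bond is S9-H2, and C2-H2 is gone, as is C1-O7. C2-C1 rises to a double bond, O7-C4 rises to a double bond, and C4-S9 drops to a single bond. At the transition state, C1, C2, H2, S9, C4 and O7 form a ring of six atoms. The geometries come from B3LYP-D3(BJ)/def2-SVP and stay the same at both levels; the comparison is of electronic energies in the gas phase; by reaction energy is meant the difference between the separate, relaxed molecules of the two sides. This step's reaction energy reads 18.0 kcal/mol at B3LYP-D3(BJ)/def2-SVP and 11.5 kcal/mol at B3LYP-D3(BJ)/def2-TZVP, a shift of -6.5 kcal/mol. Over 224 counted steps of this class, the shift has its median at -6.0 kcal/mol; -7.4 kcal/mol to -5.0 kcal/mol holds eight of ten; this step, one of those counted, lies inside that span. Given a further step of the class, its reaction energy at B3LYP-D3(BJ)/def2-SVP less 6.0 kcal/mol stands for the one at B3LYP-D3(BJ)/def2-TZVP, give or take 1.4 kcal/mol (how far that span reaches from its median); the margin is on the shift between the two levels alone, not on how accurate either level is. For this step the rule yields 18.0 kcal/mol less 6.0 kcal/mol, that is 12.0 kcal/mol; the value computed at B3LYP-D3(BJ)/def2-TZVP is 11.5 kcal/mol, 0.5 kcal/mol away, inside the margin; without the median shift the two values lie 6.5 kcal/mol apart.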